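In the step `FC(F)(F)c1cccc(-c2cc[n:3]cc2)c1.[CH2:4]1[O:5][O:6]1>>FC(F)(F)c1cccc(-c2cc[n+:3]([O-:5])cc2)c1.[CH2:4]=[O:6]`, which of the bonds N3-O5, O5-O6 and O5-C4 has to be made, and which have to be broken?

The step drawn here, read from left to right, is an oxidation of a pyridine at nitrogen to its N-oxide by a dioxirane.

N3-O5 forms; O5-O6 breaks and O5-C4 breaks. O5 passes from the dioxirane to the nitrogen of the pyridine. The reactant on the left is made of two six-membered rings joined by one carbon-carbon bond: a pyridine ring and a benzene ring. That link stands para to the ring nitrogen on the pyridine ring, and on the benzene ring the trifluoromethyl group stands meta to the link. N3 carries no hydrogen in this molecule, and each of the two ring carbons bonded to it carries one hydrogen. The other reactant, the dioxirane, is a three-membered ring of one carbon and two oxygens. In it C4 carries two hydrogens and is bonded to both O5 and O6, and O5 and O6 are bonded to each other. Two molecules stand on the product side. One is the oxide of the pyridine: N3 is bonded to O5 and to its two ring carbons, with a formal positive charge on N3 and a formal negative charge on O5, and O5 has no other partner. The other is formaldehyde, in which C4 carries two hydrogens and O6: O6-C4 rises to a double bond.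

The geometries come from B3LYP-D3(BJ)/def2-SVP and stay the same at both levels; by reaction energy is meant the difference between the separate, relaxed molecules of the two sides; the energies are electronic, in the gas phase. At B3LYP-D3(BJ)/def2-SVP this step's reaction energy is -34.8 kcal/mol; at ωB97M-V/def2-TZVP it is -27.0 kcal/mol, a shift of +7.8 kcal/mol. In this class, with 36 steps counted, the median shift is +6.8 kcal/mol, with eight of ten between +6.2 kcal/mol and +7.7 kcal/mol; this step is not among those counted; it lies over that span. For a further step of this class, its reaction energy at B3LYP-D3(BJ)/def2-SVP plus 6.8 kcal/mol stands for the one at ωB97M-V/def2-TZVP, with a margin of 0.9 kcal/mol, that span's farthest reach from its median; such a margin covers the move from one level to the other and says nothing of the error left at the second. This step by the rule: -34.8 kcal/mol plus 6.8 kcal/mol comes to -28.0 kcal/mol, against -27.0 kcal/mol at ωB97M-V/def2-TZVP; the difference, 1.0 kcal/mol, is outside the margin; taken over unchanged, the value at B3LYP-D3(BJ)/def2-SVP would lie 7.8 kcal/mol from the one at ωB97M-V/def2-TZVP.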